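`C[N:7](C)C.CCC[C@@H:9](C)[F:6]`

The bonds to watch are N7-C9 and C9-F6 in `C[N:7](C)C.CCC[C@@H:9](C)[F:6]>>CCC[C@H:9](C)[N+:7](C)(C)C.[F-:6]`. N7-C9 forms, and C9-F6 breaks. N7 carries three methyl groups, and C9 carries a methyl group, a propyl chain, a hydrogen and F6. Two neutral molecules go in, and a cation and an anion come out. As drawn, from left to right, this step is a Menshutkin reaction (an amine with an alkyl halide).

A chemist planning this step wants one number for its barrier, and one saddle point can be quoted as several. How high is it? In which kind of energy is it quoted? From where does the count start?

Energies are given in electronic energy at ωB97M-V/def2-TZVP//B3LYP-D3(BJ)/ma-def2-SVP (with p functions on hydrogen) in a conductor-like polarizable continuum model of acetonitrile, unless something else is named, and a barrier is counted from the separated molecules; the geometries were optimised in that medium too. In that convention the step carries a barrier of 30.0 kcal/mol in electronic energy above the separated molecules at ωB97M-V/def2-TZVP//B3LYP-D3(BJ)/ma-def2-SVP (with p functions on hydrogen) in a conductor-like polarizable continuum model of acetonitrile. That is the bare number, and each further kind of energy starts from it.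

Zero-point energy is the vibrational energy that a molecule keeps even at absolute zero. With that term included, the step carries a barrier of 30.8 kcal/mol in electronic energy with zero-point energy above the separated molecules at ωB97M-V/def2-TZVP//B3LYP-D3(BJ)/ma-def2-SVP (with p functions on hydrogen) in a conductor-like polarizable continuum model of acetonitrile. Going from electronic energy to electronic energy with zero-point energy at B3LYP-D3(BJ)/ma-def2-SVP (with p functions on hydrogen) in a conductor-like polarizable continuum model of acetonitrile moves the barrier, counted from the separated molecules, by 0.8 kcal/mol, which counts as about the same. Enthalpy is the next kind, and there the step shows a barrier of 30.9 kcal/mol in enthalpy above the separated molecules at ωB97M-V/def2-TZVP//B3LYP-D3(BJ)/ma-def2-SVP (with p functions on hydrogen) in a conductor-like polarizable continuum model of acetonitrile. Going from electronic energy to enthalpy at B3LYP-D3(BJ)/ma-def2-SVP (with p functions on hydrogen) in a conductor-like polarizable continuum model of acetonitrile moves the barrier, counted from the separated molecules, by 0.9 kcal/mol, which counts as about the same. Free energy comes after that, and the calculation reports a barrier of 41.9 kcal/mol in free energy (harmonic, 1 atm) above the separated molecules at ωB97M-V/def2-TZVP//B3LYP-D3(BJ)/ma-def2-SVP (with p functions on hydrogen) in a conductor-like polarizable continuum model of acetonitrile. Going from electronic energy to free energy (harmonic, 1 atm) at B3LYP-D3(BJ)/ma-def2-SVP (with p functions on hydrogen) in a conductor-like polarizable continuum model of acetonitrile raises the barrier, counted from the separated molecules, by 11.9 kcal/mol. The treatment of the low modes is the next choice, and it brings a barrier of 42.7 kcal/mol in free energy (low modes after Grimme, 1 atm) above the separated molecules at ωB97M-V/def2-TZVP//B3LYP-D3(BJ)/ma-def2-SVP (with p functions on hydrogen) in a conductor-like polarizable continuum model of acetonitrile. Going from electronic energy to free energy (low modes after Grimme, 1 atm) at B3LYP-D3(BJ)/ma-def2-SVP (with p functions on hydrogen) in a conductor-like polarizable continuum model of acetonitrile raises the barrier, counted from the separated molecules, by 12.7 kcal/mol. Then comes the standard state. The harmonic treatment brings a barrier of 40.0 kcal/mol in free energy (harmonic, 1 M) above the separated molecules at ωB97M-V/def2-TZVP//B3LYP-D3(BJ)/ma-def2-SVP (with p functions on hydrogen) in a conductor-like polarizable continuum model of acetonitrile. The low-mode treatment brings a barrier of 40.8 kcal/mol in free energy (low modes after Grimme, 1 M) above the separated molecules at ωB97M-V/def2-TZVP//B3LYP-D3(BJ)/ma-def2-SVP (with p functions on hydrogen) in a conductor-like polarizable continuum model of acetonitrile.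

Every number so far starts from the two molecules apart. There is a second place to begin. Begin there, and the step shows a barrier of 33.3 kcal/mol in electronic energy above the complex of the two partners at ωB97M-V/def2-TZVP//B3LYP-D3(BJ)/ma-def2-SVP (with p functions on hydrogen) in a conductor-like polarizable continuum model of acetonitrile. The free-energy count from there stands at a barrier of 36.0 kcal/mol in free energy (harmonic, 1 atm) above the complex of the two partners at ωB97M-V/def2-TZVP//B3LYP-D3(BJ)/ma-def2-SVP (with p functions on hydrogen) in a conductor-like polarizable continuum model of acetonitrile. Counted from the complex of the two partners the barrier in electronic energy at B3LYP-D3(BJ)/ma-def2-SVP (with p functions on hydrogen) in a conductor-like polarizable continuum model of acetonitrile is 3.5 kcal/mol higher than counted from the separated molecules. One caution: in a basis of this size each partner borrows the other's basis functions once the two are close, which lowers the complex and the transition state by a few kcal/mol against the separated molecules (basis-set superposition).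

Where does the step lead? The products are `CCC[C@H](C)[N+](C)(C)C` and `[F-]`. The step ends on a -2.2 kcal/mol reaction energy in electronic energy between the minima at the two ends of the path at B3LYP-D3(BJ)/ma-def2-SVP (with p functions on hydrogen) in a conductor-like polarizable continuum model of acetonitrile. The path ends on a 3.4 kcal/mol reaction energy in electronic energy between the minima at the two ends of the path at ωB97M-V/def2-TZVP//B3LYP-D3(BJ)/ma-def2-SVP (with p functions on hydrogen) in a conductor-like polarizable continuum model of acetonitrile.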